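`C[C:5]1(C)[CH:3]=[CH:1][C:8](c2cccc(F)c2)=[CH:4][S:9]1`

Notes to self, reading the drawing. C5 carries two methyl groups and sits right next to sulfur, C8 carries a fluorophenyl ring with the fluorine meta to the point of attachment, and C3, C1 and C4 carry one hydrogen each.

Here is the step with its labels: `C[C:5]1(C)[CH:3]=[CH:1][C:8](c2cccc(F)c2)=[CH:4][S:9]1>>C[C:5](C)=[CH:3]/[CH:1]=[C:8](/c1cccc(F)c1)[CH:4]=[S:9]`.

As drawn, from left to right, this step is a six-electron ring opening of a 2H-thiopyran, in which the bond from sulfur to the saturated ring carbon breaks, to an open-chain thiocarbonyl compound with a cis middle double bond.

On the left stands one six-membered ring made of a single sulfur atom and five carbons. Going round it, the atoms run S9, C5, C3, C1, C8, C4 and back to S9, with double bonds at C3-C1 and C8-C4. S9 has two ring neighbours and no further group. C5 has four single bonds: to S9, to C3 and to its two methyl groups.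

On the right the ring is gone, and those six atoms form an open chain running from S9 to C5. S9-C5 breaks, and it is the one bond lost outright. No bond joins two atoms that were apart on the left; every other change sits in a bond already present. C3-C1 drops to a single bond, and C8-C4 drops to a single bond. S9-C4 rises to a double bond, C5-C3 rises to a double bond, and C1-C8 rises to a double bond.

At one end of the chain, C4 with its hydrogen is the carbon of a thioaldehyde group. At the other end, C5 is a double-bond carbon bearing both methyl groups. The fluorophenyl ring stands on C8, a double-bond carbon in the middle of the chain, bonded to C4.

Both levels are run on one set of geometries, from B3LYP-D3(BJ)/def2-SVP; the energies are electronic, in the gas phase; a reaction energy is the difference between the reactant and the product, each at its lowest located minimum.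

This step's reaction energy reads 18.1 kcal/mol at M06-2X/def2-TZVP and 19.8 kcal/mol at ωB97M-V/def2-TZVP: a shift of +1.7 kcal/mol.

In this class, with 290 steps counted, the same change of level shifts the reaction energy by +1.4 kcal/mol in the median, by +0.8 kcal/mol to +1.7 kcal/mol in eight of ten; among those counted, this step lies at the upper end of that span.

With a further step of this class in hand, the estimate of the reaction energy at ωB97M-V/def2-TZVP is the value at M06-2X/def2-TZVP plus 1.4 kcal/mol; the margin is 0.6 kcal/mol (how far the span above reaches from its median); such a margin covers the move from one level to the other and says nothing of the error left at the second.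

On this step: 18.1 kcal/mol plus 1.4 kcal/mol gives 19.5 kcal/mol; the calculation at ωB97M-V/def2-TZVP has 19.8 kcal/mol, 0.3 kcal/mol away, inside the margin.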